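`CC(C)(C)[C:7]1=[CH:4][C@H:11]2[C:3](C)=[CH:8][C@@H:1]1[C:5](=O)[O:9]2>>CC(C)(C)[c:7]1[cH:1][cH:8][c:3](C)[cH:11][cH:4]1.O=[C:5]=[O:9]`

`C[C:3]1=[CH:8][C@H:1]2[C:5](=O)[O:9][C@@H:11]1[CH:4]=[C:7]2C(F)(F)F>>C[c:3]1[cH:8][cH:1][c:7](C(F)(F)F)[cH:4][cH:11]1.O=[C:5]=[O:9]`

The two reactions drawn here belong to one class: read from left to right, each is a retro-Diels-Alder loss of carbon dioxide from the bicyclic adduct of a 2-pyrone and an alkyne.

Same in both: the skeleton and the atom labels. C1 and C11 are the two bridgeheads, each carrying one hydrogen, and three two-atom bridges join them. One runs through C7 and C4, which share a double bond; one runs through C8 and C3, which also share a double bond; the third is the ester link, C5 and O9, with C5 also carrying the carbonyl oxygen. A methyl group sits on C3, next to C11. In each reaction two bonds break, C1-C5 and C11-O9, and no bond forms between atoms that were apart. The ester bridge leaves as carbon dioxide, and O9-C5 rises to a double bond. The six carbons left behind, C1, C7, C4, C11, C3 and C8, make up a benzene ring, with C3 and C7 opposite each other.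

The one change is the group on C7: a tert-butyl group in the tert-butyl member, a trifluoromethyl group in the trifluoromethyl member. C7 belongs to neither breaking bond. It is bonded directly to C1, which puts the group on the atom next to one end of C1-C5.

The geometries come from the gas phase for both media; two barriers that lie 1.0 kcal/mol or less apart count as too close to call; both members' barriers are counted from the reactant at its lowest located minimum; all barriers here are electronic energies from one level, B3LYP-D3(BJ)/def2-SVP.

The tert-butyl member's barrier stands at 14.7 kcal/mol and the trifluoromethyl member's at 16.1 kcal/mol in the gas phase; the tert-butyl member's is the lower by 1.4 kcal/mol.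

For the tert-butyl member the barrier in a conductor-like polarizable continuum model of acetonitrile is 13.4 kcal/mol, for the trifluoromethyl member it is 15.2 kcal/mol; between the two lies a gap of 1.8 kcal/mol, the tert-butyl member being the lower.

The change from the gas phase to the conductor-like model of acetonitrile moves the tert-butyl member's barrier by -1.3 kcal/mol and the trifluoromethyl member's by -0.9 kcal/mol; taken as the trifluoromethyl member's barrier less the tert-butyl member's, the gap is +1.4 kcal/mol in the gas phase and +1.8 kcal/mol in the conductor-like model of acetonitrile, a move of 0.4 kcal/mol.

Over 329 counted pairs, made of 247 reactions of this class, the sizes of the moves have these medians: 1.0 kcal/mol for a barrier, 0.4 kcal/mol for a gap; for eight of ten gaps the move is 0.7 kcal/mol or less; where the gap is called in the gas phase, in 129 pairs, the order holds in the conductor-like model of acetonitrile in 109, turns in none and is too close to call in 20; the class's count takes in this pair too.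

Turning to a further pair of the class, the estimate of the gap in the conductor-like model of acetonitrile is the gap in the gas phase, to within 0.7 kcal/mol in eight cases of ten; a single barrier is another matter: its median move, 1.0 kcal/mol, is at least twice the gap's, 0.4 kcal/mol; what is counted is what the change of medium does to a pair's gap, not the error of the continuum model.

Worked on this pair: a move of 0.4 kcal/mol, within the allowance of 0.7 kcal/mol; and the order stands: the lower barrier is the tert-butyl member's in the gas phase and in the conductor-like model of acetonitrile.

How often such an estimate holds was counted on some computed cases of the class; for further cases it may hold less often.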